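On seeing the open chain `[H]/N=[C:7](\N)[CH2:8][CH2:9][CH:5]=[O:3]`, the forecaster thought of a fragmentation in which everything would happen in one motion. The drawn structures fix what has to change. The aldehyde carbon C5 carries H5 and O3, and it is joined through the two methylene carbons C9 and C8 to the amidine carbon C7, which bears an imino and an amino nitrogen. On the product side stand three molecules: `[C-:5]#[O+:3]`, `[CH2:9]=[CH2:8]` and `[H]/N=[CH:7]\N`. The bond C5-H5 breaks and the bond C7-H5 forms, so the hydrogen moves from one end of the chain to the other. The carbon-carbon bonds C8-C7 and C9-C5 both break, and C8-C9 rises to a double bond in the released alkene. The atoms H5, C5, C9, C8 and C7 close the five-membered ring of the transition state, while O3 lies outside it.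

The forecaster reasoned that a hydrogen shift across so short a chain would force a bent arrangement of carbon, hydrogen and carbon. It reasoned that the aldehydic bond to hydrogen should be costly to break, and that the carbon-oxygen unit would have to rehybridise on its way to the free diatomic. The nitrogens on C7 were thought to give the receiving carbon some help. The forecaster judged that splitting one molecule into three should cost energy overall, and it therefore expected a very high barrier. From the same energy cost the forecaster inferred that the transition state should lie late. The forecaster pictured C5-H5 as considerably stretched there, with the hydrogen expected to be travelling toward C7. The forecaster assumed that C8-C7 would loosen the most as the amidine fragment departs, and it expected this bond to be past the midpoint of its breaking.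

The geometry comes before the energy. The hydrogen starts from C5-H5 measuring 1.12 Å at the reactant end of the path, and the optimised saddle point has C5-H5 measuring 1.50 Å at the transition state. On this length, the forecast of 1.40 Å for C5-H5 was 0.10 Å too short, which counts as a hit. On the receiving side the structure shows C7-H5 measuring 1.25 Å, against C7-H5 measuring 1.10 Å at the product end of the path. The next bond to ask about is the one to the amidine carbon. It begins as C8-C7 measuring 1.52 Å at the reactant end of the path and appears at the saddle point as C8-C7 measuring 2.19 Å at the transition state. The forecast of 2.05 Å for C8-C7 was 0.14 Å too short, which counts as a hit. The other carbon-carbon bond of the chain sets out from C9-C5 measuring 1.52 Å at the reactant end of the path, and C9-C5 at the transition state, 1.79 Å, is shorter than C8-C7, 2.19 Å.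

How far has each bond come by then? For this question by bond order is meant the Wiberg bond order in the IAO basis, by charge the IAO charge, at B3LYP-D3(BJ)/def2-SVP. In the calculation C5-H5 has made 62% of its change in bond order at the transition state, and C7-H5 has made 62% of its change in bond order. For the two carbon-carbon bonds, C8-C7 has made 63% of its change in bond order, whereas C9-C5 has made 37% of its change in bond order. The two bonds that only change their order stand at a bond order of 1.35 for C8-C9 and a bond order of 2.19 for C5-O3. Over the whole set, on average the four forming and breaking bonds stand at 56% of their change in bond order. Concerning the place of the saddle point along the path, the blind forecast that the transition state would be late does not hold: the transition state is central. The path has a single stage.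

What remains is the energy. As convention, the level is ωB97M-V/def2-TZVP//B3LYP-D3(BJ)/def2-SVP in the gas phase and the energies are given in electronic energy, unless something else is named; a barrier is counted from the minimum at the reactant end of the path. The fragmentation has a reaction energy in electronic energy between the minima at the two ends of the path at ωB97M-V/def2-TZVP//B3LYP-D3(BJ)/def2-SVP in the gas phase that comes to 26.6 kcal/mol. The climb to the saddle point is a barrier in electronic energy above the minimum at the reactant end of the path at ωB97M-V/def2-TZVP//B3LYP-D3(BJ)/def2-SVP in the gas phase that comes to 87.5 kcal/mol. For this height, the blind forecast of 70.0 kcal/mol for the barrier in electronic energy above the minimum at the reactant end of the path at ωB97M-V/def2-TZVP//B3LYP-D3(BJ)/def2-SVP in the gas phase was 17.5 kcal/mol too low.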